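Here are the bonds to be made and broken, named by their atom labels, in the reaction as drawn: `C[C:9](=[O:7])[C:2](c1ccco1)=[C:3]=[O:6].C[C:1](C(F)(F)F)=[O:5]>>C[C:9]1=[C:2](c2ccco2)[C:3](=[O:6])[O:5][C@:1](C)(C(F)(F)F)[O:7]1`. As drawn, from left to right, this step is a [4+2] cycloaddition of an alpha-oxoketene with a carbonyl compound to a 1,3-dioxin-4-one.

Two bonds have to be made, O7-C1 and C3-O5. Nothing has to break outright; the rest of the change lies in bonds that alter their order. O7-C9 drops to a single bond, C2-C3 drops to a single bond, and C1-O5 drops to a single bond, while C9-C2 rises to a double bond.

Take the ketene partner, `C[C:9](=[O:7])[C:2](c1ccco1)=[C:3]=[O:6]`. C3 is the middle carbon of the ketene, double-bonded to C2 on one side and to O6 on the other, and it carries nothing else. C2 bears a furan ring, joined through the carbon next to the furan oxygen, and it also bears the acetyl carbon C9. C9 carries a methyl group and its double bond to O7. The chain O7, C9, C2, C3 is the four-atom part of the reaction.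

The other partner, `C[C:1](C(F)(F)F)=[O:5]`, is trifluoroacetone. Its carbonyl carbon C1 bears a methyl group and a trifluoromethyl group, and C1 with O5 is the two-atom part. The oxygen end of the chain, O7, joins the ketone carbon C1, and the ketene carbon C3 joins the ketone oxygen O5.

The product, `C[C:9]1=[C:2](c2ccco2)[C:3](=[O:6])[O:5][C@:1](C)(C(F)(F)F)[O:7]1`, has a new six-membered ring containing both oxygens O5 and O7. C1 now bears those two ring oxygens, the methyl group and the trifluoromethyl group, and it is a stereocentre, drawn as one enantiomer. C3 is now an ester-type carbonyl carbon, carrying O6 and ring oxygen O5.

Barriers from the complex of the two partners, in electronic energy, in the gas phase, on geometries optimised at B3LYP-D3(BJ)/def2-SVP. From the separated molecules this step's barrier at B3LYP/def2-SVP reads 7.0 kcal/mol; they first bind to a complex 3.4 kcal/mol below them, and from that complex the barriers here are counted. The depth of the complex is no sharp number here: in a double-zeta basis close partners borrow each other's basis functions, and that lowers both the complex and the transition state by a few kcal/mol against the separated molecules. This step's barrier reads 10.4 kcal/mol at B3LYP/def2-SVP and 9.3 kcal/mol at B3LYP-D3(BJ)/def2-SVP, a move by -1.1 kcal/mol. Among the 248 steps of its class computed alike the median move is -0.7 kcal/mol; between -1.7 kcal/mol and +1.4 kcal/mol lie eight of ten: this step lies inside that span. For a next step of this class computed alike: add the class's median to the barrier at B3LYP/def2-SVP and allow for 2.1 kcal/mol: in eight of ten or more of these steps the sum lay that near the barrier at B3LYP-D3(BJ)/def2-SVP. On this step itself 10.4 kcal/mol with the median added gives 9.7 kcal/mol, 0.4 kcal/mol from the 9.3 kcal/mol at B3LYP-D3(BJ)/def2-SVP: within that allowance; with nothing added the two barriers lie 1.1 kcal/mol apart; this step is itself among the 248 steps counted.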